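In the reaction `n1cc(cc(c1)C#Cc1ccccc1)OC[C@@H]1CC[N:7]1C.[CH3:1][Br:4]>>c1(C#Cc2ccccc2)cncc(c1)OC[C@H]1[N+:7](C)([CH3:1])CC1.[Br-:4]`, N7 carries three carbon substituents: a methyl group and two ring carbons. One of these ring carbons bears a methylene group linked through oxygen to a pyridine ring, and that ring holds a phenylethynyl group. This ring carbon next to N7 is a stereocentre. The ring of the substrate that contains the amine nitrogen has four members. In the bromomethane, C1 carries three hydrogens and Br4. What happens here is a substitution of halide by a tertiary amine. One bond forms, N7-C1, and one breaks, C1-Br4. On the right, the nitrogen bears a formal positive charge and bromide appears as an anion, while the ether oxygen, the pyridine ring and the triple bond are drawn unchanged.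

How long are N7-C1 and C1-Br4 at the saddle, and what bond order does each have there? For these questions, bond orders (Wiberg) and charges were taken from GFN2-xTB. As reference lengths, the computation gives C1-Br4 at 1.94 Å in the path's first minimum and N7-C1 measuring 1.49 Å at the path's end. The optimised transition state has lengths of 1.92 Å for N7-C1 and 2.48 Å for C1-Br4 in the transition structure. Its bonding is described by a bond order of 0.40 for N7-C1 and a bond order of 0.55 for C1-Br4. Which partner gives up electrons? The substrate has given up charge at the saddle point, and the bromomethane has taken up charge at the transition state. How high does the barrier lie? Behind both energies and geometries stands OrbMol v2, a neural network potential. Counting starts at the separate molecules, with gas-phase electronic energy, unless said otherwise. For this step, the calculation arrives at a barrier of 24.5 kcal/mol. A single starting conformer underlies the barrier. The potential approximates ωB97M-V/def2-TZVPD.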